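`CC(C)[C@@]1(C)C[C@H:9]2[C:6](=O)[O:4][C@@H:7]1[CH:3]=[CH:5]2`

What happens to the bonds C9-C6 and C7-O4 in `CC(C)[C@@]1(C)C[C@H:9]2[C:6](=O)[O:4][C@@H:7]1[CH:3]=[CH:5]2>>O=[C:6]=[O:4].CC(C)[C@@]1(C)C[CH:9]=[CH:5][CH:3]=[CH:7]1`, and how high is the barrier of this step? As drawn, from left to right, this step is a retro-Diels-Alder loss of carbon dioxide from the bicyclic adduct of a 2-pyrone and an alkene. C9-C6 and C7-O4 are the two bonds that break, and no new pair of atoms is joined. The reactant is a bicyclic lactone with C9 and C7 as bridgeheads, each bearing one hydrogen. Three two-atom bridges join them. In the first, C6 carries the carbonyl oxygen and is bonded to C9, and O4 is bonded to C7. In the second, the alkene carbons C5 and C3 are bonded to C9 and C7 respectively. In the third, a methylene group on C9 is linked to a quaternary carbon on C7 that bears a methyl and an isopropyl group. Breaking C9-C6 and C7-O4 releases the C6 and O4 bridge as carbon dioxide, in which O4-C6 rises to a double bond. C5-C3 drops to a single bond, while C9-C5 and C3-C7 each rise to a double bond in the remaining six-membered carbocycle, where C9, C5, C3 and C7 each bear one hydrogen. Both barriers count from the reactant at its lowest located minimum, at B3LYP-D3(BJ)/def2-SVP in the gas phase, with geometries and harmonic frequencies of that level; in this class one molecule passes through the saddle point. At absolute zero the vibrations still hold energy, the zero-point energy; its change up to the saddle point corrects the electronic barrier. This step's barrier is 32.6 kcal/mol in electronic energy and 30.0 kcal/mol with zero-point energy: a correction of -2.6 kcal/mol. 413 steps counted for the class: a median correction of -2.6 kcal/mol, four in five between -2.7 kcal/mol and -2.4 kcal/mol; this step's correction lies inside that range. Expect a further step's barrier with zero-point energy to be its electronic barrier less 2.6 kcal/mol, with a margin of 0.2 kcal/mol, as in at least four of five counted steps of the class. Applied here the rule yields 30.0 kcal/mol, the calculation 30.0 kcal/mol; that leaves 0.0 kcal/mol, which is inside the margin. This step's electronic barrier is better taken from ωB97M-V/def2-TZVP, which on the same geometries gives 39.7 kcal/mol.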